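The tetrazole ring of `N#Cc1ccc(-[n:3]2[n:4][n:7][c:6](-c3ccccc3)[n:2]2)cc1` has five atoms: N2, N3, N4, N7 and C6. N3 bears a para-cyanophenyl group and C6 bears a phenyl group. N2, N4 and N7 carry no substituent.

What does the step do to this ring? The reaction as drawn is `N#Cc1ccc(-[n:3]2[n:4][n:7][c:6](-c3ccccc3)[n:2]2)cc1>>N#Cc1ccc([N-:3][N+:2]#[C:6]c2ccccc2)cc1.[N:4]#[N:7]`. Two ring bonds break, C6-N7 and N3-N4. N4 and N7 leave as `N#N`. The other three ring atoms remain as the open chain of `N#Cc1ccc([N-:3][N+:2]#[C:6]c2ccccc2)cc1`, where N3 keeps the para-cyanophenyl group and has a formal negative charge, N2 has a formal positive charge, and a triple bond is drawn between N2 and C6. As drawn, from left to right, this step is a loss of dinitrogen from a 2,5-disubstituted tetrazole to a nitrile imine.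

Where do the structures behind the energies come from? The saddle point and the minima on both sides were optimised at B3LYP-D3(BJ)/def2-SVP in gas phase. Each of the other levels is a single point on those geometries. Three questions are open: how high is the barrier at the geometry's own level, what do the other two levels give, and how far does each of them stand from the first?

What follows is electronic energy at B3LYP-D3(BJ)/def2-SVP in the gas phase wherever nothing else is named, with each barrier counted from the reactant at its lowest located minimum. For the step from the tetrazole, the calculation arrives at a 36.3 kcal/mol barrier in electronic energy above the reactant at its lowest located minimum at B3LYP-D3(BJ)/def2-SVP in the gas phase.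

What do the single points give for the same saddle point? The first of them comes to a 45.4 kcal/mol barrier in electronic energy above the reactant at its lowest located minimum at M06-2X/6-31G(d)//B3LYP-D3(BJ)/def2-SVP in the gas phase. The second comes to a 47.8 kcal/mol barrier in electronic energy above the reactant at its lowest located minimum at ωB97X-D/def2-SVP//B3LYP-D3(BJ)/def2-SVP in the gas phase.

What about the two sides of the reaction, with `N#Cc1ccc([N-][N+]#Cc2ccccc2)cc1` and `N#N` apart from each other? The geometry's own level has a reaction energy of 18.3 kcal/mol in electronic energy between the separate, relaxed molecules of the two sides at B3LYP-D3(BJ)/def2-SVP in the gas phase. Next stands a reaction energy of 21.7 kcal/mol in electronic energy between the separate, relaxed molecules of the two sides at M06-2X/6-31G(d)//B3LYP-D3(BJ)/def2-SVP in the gas phase. The remaining level brings a reaction energy of 25.4 kcal/mol in electronic energy between the separate, relaxed molecules of the two sides at ωB97X-D/def2-SVP//B3LYP-D3(BJ)/def2-SVP in the gas phase.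

How far, then, does each single-point barrier stand from the geometry's own level? Taking the levels in the same order, set against B3LYP-D3(BJ)/def2-SVP, M06-2X/6-31G(d)//B3LYP-D3(BJ)/def2-SVP raises the barrier, counted from the reactant at its lowest located minimum, by 9.1 kcal/mol, both in electronic energy in the gas phase. For the remaining level, set against B3LYP-D3(BJ)/def2-SVP, ωB97X-D/def2-SVP//B3LYP-D3(BJ)/def2-SVP raises the barrier, counted from the reactant at its lowest located minimum, by 11.5 kcal/mol, both in electronic energy in the gas phase. Outside that comparison, ωB97M-V/def2-TZVP, which benchmarks usually find more accurate, gives this step a reaction energy of +19.4 kcal/mol on the same geometries. ωB97M-V/def2-TZVP also gives this step a barrier of 44.7 kcal/mol, though there it is not clearly the better level.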